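Let us start where the forecaster starts, with only the two drawn structures in front of it. Its first thought is that the alkenyl carbon should hop from oxygen to nitrogen in a single cyclic move. On the board we have `C=[C:3](C)[O:8][NH:1][N:4]=[O:7]` on the left and `C=[C:3](C)[N+:4](=[O:7])[NH:1][O-:8]` on the right. C3 carries a methyl group and a terminal methylene group, and it is bonded to O8. O8 is bonded to N1, N1 bears a hydrogen and is bonded to N4, and N4 carries O7. In the product C3 is attached to N4, which is now drawn with a positive formal charge, and O8 stays on N1 with a negative formal charge. The bond C3-N4 forms and the bond C3-O8 breaks. The reacting atoms C3, O8, N1 and N4 form a ring of four atoms at the transition state.

The forecaster reasoned that such a small cyclic arrangement would give the migrating carbon poor overlap with both partners at once, so it expected the climb to be costly. It mistakenly thought that an alkene next to C3 could steady a partial positive charge there as the bond to oxygen loosens, but C3 is itself an alkene carbon, vinylic rather than allylic. It also thought that the nitroso nitrogen would be a good nucleophilic partner, which should take something off the cost, but this premise is probably mistaken, as the usual nucleophilic site of an N-nitroso group is the oxygen. The forecaster argued that breaking and making would be tightly coupled and that the product would be a high-energy charge-separated species. From that it expected a saddle point roughly midway along the path. Both partial bonds should then be stretched to a like degree, and the forming one was expected to be slightly the longer of the two.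

Now we turn to the optimised saddle point, and we begin with the geometry. For the new bond the calculation finds C3-N4 at 1.98 Å at the transition state, against C3-N4 at 1.45 Å at the product end of the path. The blind forecast of 2.05 Å for C3-N4 at the transition state was 0.07 Å too long, which counts as a hit. The bond to oxygen starts with C3-O8 at 1.40 Å at the reactant end of the path, and the saddle point shows C3-O8 at 1.94 Å at the transition state. On this second distance, the forecast of 1.95 Å for C3-O8 was 0.01 Å too long, which counts as a hit.

Where along the path does this structure sit? A word on terms before we answer: by bond order is meant the Wiberg bond order in the IAO basis, by charge the IAO charge, at B3LYP-D3(BJ)/def2-SVP. In the computed bond orders, C3-N4 has covered 39% of the way to its product bond order at the transition state, and C3-O8 has covered 59% of the way to its product bond order. Across the pair, the two forming and breaking bonds have made 49% of their change in bond order on average. As for the position, the blind forecast that the transition state would be central holds: this is a central transition state.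

That leaves the height of the climb. Our convention for energies: barriers are counted from the minimum at the reactant end of the path; unless something else is named they are given in electronic energy, in the gas phase, at ωB97M-V/def2-TZVP//B3LYP-D3(BJ)/def2-SVP. The computed path has a 55.2 kcal/mol barrier in electronic energy above the minimum at the reactant end of the path at ωB97M-V/def2-TZVP//B3LYP-D3(BJ)/def2-SVP in the gas phase. The blind forecast of 32.0 kcal/mol for the barrier in electronic energy above the minimum at the reactant end of the path at ωB97M-V/def2-TZVP//B3LYP-D3(BJ)/def2-SVP in the gas phase was 23.2 kcal/mol too low.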